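What changes between the labelled atoms in the step `[H]/N=[C:1](/O)[C:4](=C)/[C:7](O)=[N:6]/C>>[H]/N=[C:1](/O)[N:6](C)[C:7](O)=[C:4]=C`, and what barrier belongs to it?

C1-N6 has to be made and C1-C4 has to be broken, and C7-C4 and C7-N6 change their bond order. A class means here the same pattern of bonds that form, break or change their order, between the same elements; its members are steps of two public data sets, computed anew.

The reactant is an open chain of three carbons, with C4 standing between C1 and C7. C1 carries a hydroxyl group and a double bond to a nitrogen that bears one hydrogen. C4 carries a double bond to a terminal methylene group. C7 carries a second hydroxyl group and a double bond to N6, and N6 bears a methyl group. The four reacting atoms therefore lie in the sequence C1, C4, C7, N6, and the two ends of that sequence share no bond in the reactant. At the saddle point these reacting atoms form a ring of four atoms.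

The two structures are isomers, and neither carries a formal charge. No hydrogen changes its place in this step, and both hydroxyl groups stay on the carbons that carry them in the reactant. C7-C4 rises to a double bond. C7-N6 drops to a single bond. In the product N6 bears three single bonds, to its methyl group, to C1 and to C7, and it links the two carbons that C4 linked in the reactant. C4 now stands between two double bonds, one to C7 and one to the methylene group, which makes the new carbon skeleton an allene with a hydroxyl group on C7.

Gas phase, electronic energies, barriers from the minimum at the reactant end of the path; the geometries come from B3LYP-D3(BJ)/def2-SVP. This step's barrier reads 61.9 kcal/mol at B3LYP/def2-SVP and 61.9 kcal/mol at B3LYP-D3(BJ)/def2-SVP, a move by 0.0 kcal/mol. The 282 steps of its class computed alike show -0.1 kcal/mol in the median for that change, eight of ten between -0.8 kcal/mol and +0.5 kcal/mol: this step lies inside that span. Between B3LYP/def2-SVP and B3LYP-D3(BJ)/def2-SVP the class's median move is small, -0.1 kcal/mol: on a next step of this class computed alike it is the allowance that counts: 0.7 kcal/mol around the barrier at B3LYP/def2-SVP with the median added, as in eight of ten or more of these steps. This step's own sum, 61.8 kcal/mol, misses its barrier at B3LYP-D3(BJ)/def2-SVP by 0.1 kcal/mol: within the allowance; with nothing added the two barriers lie 0.0 kcal/mol apart; this step is itself among the 282 steps counted.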